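Two new bonds have to be made in `c1ccc([N+:9](=[CH2:4])[O-:1])cc1.O=C[CH:3]=[CH2:5]>>O=C[C@@H:3]1[O:1][N:9](c2ccccc2)[CH2:4][CH2:5]1`: C4-C5 and O1-C3. As drawn, from left to right, this step is a 1,3-dipolar cycloaddition of a nitrone to an alkene. In the nitrone `[CH2:4]=[N+:9]([O-:1])c1ccccc1`, N9 carries the phenyl ring, a double bond to the methylene carbon C4 and a single bond to O1, with a formal plus charge on N9 and a formal minus charge on O1. N9 stands in the middle of the three-atom unit, with C4 and O1 as its two ends. The alkene `[CH2:5]=[CH:3]C=O` has its double bond between C5 and C3. The formyl group stands on C3, which leaves C5 as the methylene end.

Now match the ends as the drawing does: C4 goes to C5, and O1 goes to C3. C4-N9 drops to a single bond, and C5-C3 drops to a single bond as well. The product `O=C[C@H:3]1[CH2:5][CH2:4][N:9](c2ccccc2)[O:1]1` holds a ring of five atoms, running O1, N9, C4, C5, C3 and back to O1. N9 keeps the phenyl ring, C3 keeps the formyl group, and neither N9 nor O1 carries a formal charge in the drawing. The transition state studied here is endo, with the formyl C=O s-cis to the C5-C3 double bond. What I want from the calculation is how high the climb is and how the two new bonds share the work.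

For all that comes next, unless the sentence names something else, read every energy as electronic energy at B3LYP-D3(BJ)/def2-SVP in the gas phase and every barrier as measured from the complex of the two partners. Bond orders are Wiberg bond orders in the IAO basis.

Along the path, the atoms to watch are the pairs that make C4-C5 and O1-C3: 2% of the way along the stretch of the path in which the bonds change, the electronic energy at B3LYP-D3(BJ)/def2-SVP in the gas phase lies 1.5 kcal/mol above the complex of the two partners; C4-C5 measures 2.77 Å (bond order 0.07), O1-C3 measures 2.64 Å (0.05). Where along this stretch does the transition state lie? The transition state is reached at 39% of the stretch of the path in which the bonds change. How high is the climb to it? It comes out as a barrier of 6.6 kcal/mol above the complex of the two partners, in electronic energy at B3LYP-D3(BJ)/def2-SVP in the gas phase. Taking the energy again on the same geometry gives a barrier of 12.1 kcal/mol above the complex of the two partners, in electronic energy at ωB97M-V/def2-TZVP//B3LYP-D3(BJ)/def2-SVP in the gas phase.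

How far have the two forming bonds come by then? The two forming bonds have made 32% of their change in bond order at the transition state, on average: by that measure (under 40% early, over 60% late) it is early; where it lies on the way, in per cent of the stretch, is another measure. Which of C4-C5 and O1-C3 has come further there? At the transition state, C4-C5 is further along than O1-C3. Do the two bonds change together or one after the other? Along the path O1-C3 lags behind C4-C5. Along the path the bonds change in one stage. Where does each of them reach half of its change? C4-C5 reaches half of its change at 43% of the stretch of the path in which the bonds change, and O1-C3 reaches half of its change at 71% of that stretch.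

Look again at C4-C5 and O1-C3: 97% of the way along the stretch of the path in which the bonds change, the electronic energy at B3LYP-D3(BJ)/def2-SVP in the gas phase lies 17.1 kcal/mol below the complex of the two partners; C4-C5 measures 1.55 Å (bond order 0.97), O1-C3 measures 1.60 Å (0.82). At 97% of that stretch the path is not yet at its end: the energy there lies 7.9 kcal/mol above the minimum at the product end of the path. Over the whole step the calculation finds a reaction energy of -25.0 kcal/mol between the minima at the two ends of the path, in electronic energy at B3LYP-D3(BJ)/def2-SVP in the gas phase.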